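`F[Si:6](F)(F)[CH2:9]/[CH:3]=[CH:4]/c1ccco1>>F[Si:6](F)(F)[C@@H:4](c1ccco1)[CH:3]=[CH2:9]`

`FC(F)(F)c1cccc(/[CH:4]=[CH:3]/[CH2:9][Si:6](F)(F)F)c1>>FC(F)(F)c1cccc([C@@H:4]([CH:3]=[CH2:9])[Si:6](F)(F)F)c1`

One class holds both reactions shown: taken from left to right as drawn, either one is a 1,3-silyl shift of an allylsilane.

Same in both: one silicon, Si6, with three fluorines on it, and a three-carbon chain running C9, C3, C4. On the left-hand side, Si6 sits on C9, a methylene carbon, and C3-C4 is the double bond, drawn trans, with C4 carrying one hydrogen and the ring group. On the right-hand side, Si6 sits on C4, and the chain ends in a vinyl group with C9 as its terminal methylene. C4 is now a stereocentre, drawn with one configuration. Read from left to right, for both reactions: Si6-C4 forms, Si6-C9 breaks, C3-C4 drops to a single bond, and C9-C3 rises to a double bond.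

The one group that changes between the members is the ring group on C4: 2-furyl in the 2-furyl member, 3-(trifluoromethyl)phenyl in the 3-(trifluoromethyl)phenyl member. It stands directly on C4, an atom whose bonds change, on both sides: on a doubly bonded carbon on the left, on the carbon bearing silicon on the right. The 2-furyl group is a five-membered ring with one oxygen, attached through the ring carbon next to that oxygen. The 3-(trifluoromethyl)phenyl group is a six-membered carbon ring, and its trifluoromethyl group stands further off, meta to the ring carbon attached to the chain.

Either member's reaction energy is a difference between the reactant and the product, each at its lowest located minimum: right-hand side less left-hand side; the reaction energies compared are electronic ones, from the single level B3LYP-D3(BJ)/def2-SVP; reactants and products keep their gas-phase structures, and the solvent model is applied to these in a single-point calculation; two reaction energies within 1.0 kcal/mol of each other are too close to call; otherwise the more negative one is named as the lower.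

In the gas phase the 2-furyl member shows a reaction energy of 8.6 kcal/mol, the 3-(trifluoromethyl)phenyl member one of 6.0 kcal/mol; the 3-(trifluoromethyl)phenyl member's reaction energy is the lower of the two, by 2.6 kcal/mol.

For the reaction energy in a conductor-like polarizable continuum model of acetonitrile the calculation returns 9.1 kcal/mol for the 2-furyl member and 6.8 kcal/mol for the 3-(trifluoromethyl)phenyl member; the 3-(trifluoromethyl)phenyl member's reaction energy is the lower of the two, by 2.3 kcal/mol.

On paper, the 3-(trifluoromethyl)phenyl member's reaction forwards and the 2-furyl member's backwards add up to an exchange, whose energy is the 3-(trifluoromethyl)phenyl member's reaction energy less the 2-furyl member's.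

Between the gas phase and the conductor-like model of acetonitrile the shifts in reaction energy are +0.5 kcal/mol for the 2-furyl member, +0.8 kcal/mol for the 3-(trifluoromethyl)phenyl member; the difference was -2.6 kcal/mol and becomes -2.3 kcal/mol: a change of 0.3 kcal/mol.

The count for this class covers 241 pairs built from 183 reactions: this change of medium shifts a reaction energy by 0.1 kcal/mol and the difference within a pair by 0.2 kcal/mol, median sizes; in eight pairs out of ten the difference changes by at most 0.5 kcal/mol; ranking is possible in the gas phase for 133 pairs: in the conductor-like model of acetonitrile the ranking comes out the same in 122, opposite in none, too close to call in 11; this pair was itself counted.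

In the case of one more pair from this class, the difference in the conductor-like model of acetonitrile can be put equal to the one in the gas phase, a rule that is off by 0.5 kcal/mol or less eight times out of ten; the ranking is kept in 122 of 133 ranked pairs; in this class one reaction energy alone shifts no more than a difference changes: 0.1 kcal/mol against 0.2 kcal/mol in the median; the accuracy of the continuum model is not what these counts test.

The rule, applied to this pair, misses by 0.3 kcal/mol, within the 0.5 kcal/mol allowed; the 3-(trifluoromethyl)phenyl member stays the lower member, in the gas phase and in the conductor-like model of acetonitrile.

How often such an estimate holds was counted on some computed cases of the class; for further cases it may hold less often.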